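Which bonds have to be made and which have to change in `FC(F)[C:7]#[N+:3][S-:5].C[C:1](C)=[CH:9]c1ncco1>>C[C:1]1(C)[C:7](C(F)F)=[N:3][S:5][C@@H:9]1c1ncco1`? C7-C1 is a new bond, joining the nitrile carbon that bears the difluoromethyl group to the alkene carbon that bears the two methyl groups. S5-C9 is the other new bond, joining the terminal sulfur to the alkene carbon that bears the five-membered heterocycle and one hydrogen. C1-C9 drops to a single bond. C7-N3 is drawn triple on the left and double on the right. No bond breaks outright. The product `CC1(C)C(C(F)F)=NS[C@@H]1c1ncco1` holds a new five-membered ring of three carbons, one nitrogen and one sulfur. The step drawn here, read from left to right, is a 1,3-dipolar cycloaddition of a nitrile sulfide to an alkene.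

The saddle point between these structures and the minima on both sides were optimised at B3LYP-D3(BJ)/def2-SVP in gas phase; every other level named below is a single point on those structures. Two questions stand open. How high is the barrier at each level? And how far does the number at each level lie from the one at the level of the optimisation?

Throughout, energies are given in electronic energy at B3LYP-D3(BJ)/def2-SVP in the gas phase, unless something else is named, and a barrier is counted from the separated molecules. The optimised saddle point itself carries a barrier of 2.0 kcal/mol in electronic energy above the separated molecules at B3LYP-D3(BJ)/def2-SVP in the gas phase.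

The next single point keeps the basis set of the optimisation and leaves out the dispersion term, and it yields a barrier of 12.5 kcal/mol in electronic energy above the separated molecules at B3LYP/def2-SVP//B3LYP-D3(BJ)/def2-SVP in the gas phase. Then comes a pair of single points that share one functional and differ in basis set. One of the pair gives a barrier of 7.4 kcal/mol in electronic energy above the separated molecules at M06-2X/6-311+G(d,p)//B3LYP-D3(BJ)/def2-SVP in the gas phase. The other gives a barrier of 10.1 kcal/mol in electronic energy above the separated molecules at M06-2X/def2-TZVP//B3LYP-D3(BJ)/def2-SVP in the gas phase. A further functional closes the series with a barrier of 8.9 kcal/mol in electronic energy above the separated molecules at ωB97X-D/6-311+G(d,p)//B3LYP-D3(BJ)/def2-SVP in the gas phase.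

How far apart do the two sides of the step lie at these same levels? The level of the optimisation has a reaction energy in electronic energy between the separate, relaxed molecules of the two sides at B3LYP-D3(BJ)/def2-SVP in the gas phase that comes to -46.5 kcal/mol. Leaving out the dispersion term, the calculation has a reaction energy in electronic energy between the separate, relaxed molecules of the two sides at B3LYP/def2-SVP//B3LYP-D3(BJ)/def2-SVP in the gas phase that comes to -35.0 kcal/mol. The pair of single points brings a reaction energy in electronic energy between the separate, relaxed molecules of the two sides at M06-2X/6-311+G(d,p)//B3LYP-D3(BJ)/def2-SVP in the gas phase that comes to -53.5 kcal/mol. Its partner brings a reaction energy in electronic energy between the separate, relaxed molecules of the two sides at M06-2X/def2-TZVP//B3LYP-D3(BJ)/def2-SVP in the gas phase that comes to -49.9 kcal/mol. The series closes with a reaction energy in electronic energy between the separate, relaxed molecules of the two sides at ωB97X-D/6-311+G(d,p)//B3LYP-D3(BJ)/def2-SVP in the gas phase that comes to -53.1 kcal/mol.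

That leaves the second question, taken in the same order of levels. For the dispersion term on its own, at B3LYP-D3(BJ)/def2-SVP, in electronic energy, the D3(BJ) dispersion term lowers the barrier, counted from the separated molecules, by 10.5 kcal/mol. Turning to the pair of single points, going from B3LYP-D3(BJ)/def2-SVP to M06-2X/6-311+G(d,p)//B3LYP-D3(BJ)/def2-SVP, in electronic energy in the gas phase, raises the barrier, counted from the separated molecules, by 5.3 kcal/mol. For its partner, going from B3LYP-D3(BJ)/def2-SVP to M06-2X/def2-TZVP//B3LYP-D3(BJ)/def2-SVP, in electronic energy in the gas phase, raises the barrier, counted from the separated molecules, by 8.1 kcal/mol. For the last single point of the series, going from B3LYP-D3(BJ)/def2-SVP to ωB97X-D/6-311+G(d,p)//B3LYP-D3(BJ)/def2-SVP, in electronic energy in the gas phase, raises the barrier, counted from the separated molecules, by 6.9 kcal/mol.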